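As drawn, `COC(=O)[CH:2]=[N+:6]=[N-:8].C[C:3](C)=[S:1]>>COC(=O)[C@@H:2]1[N:6]=[N:8][C:3](C)(C)[S:1]1` places a methyl ester group and one hydrogen on the diazo carbon C2, and two methyl groups on the thiocarbonyl carbon C3. As drawn, from left to right, this step is a 1,3-dipolar cycloaddition of a diazo compound to a thiocarbonyl group. In the diazo compound, the chain C2, N6, N8 is drawn with a formal positive charge on the central N6 and a formal negative charge on the terminal N8. In the thiocarbonyl compound, S1 is terminal and is joined to C3 by a double bond. Two bonds form: C2-S1 links the diazo carbon to sulfur, and N8-C3 links the terminal nitrogen to the thiocarbonyl carbon. C2-N6 drops to a single bond, and S1-C3 drops to a single bond. The product, `COC(=O)[C@@H:2]1[N:6]=[N:8][C:3](C)(C)[S:1]1`, holds a new ring of five atoms, C2, S1, C3, N8 and N6, and carries no formal charges; C2 now bears hydrogen, the ester group, S1 and N6, and C3 bears its two methyl groups, S1 and N8. Gas phase, electronic energies, barriers from the separated molecules; the geometries come from B3LYP-D3(BJ)/def2-SVP. At B3LYP-D3(BJ)/def2-SVP this step's barrier is 6.0 kcal/mol, at ωB97M-V/def2-TZVP 10.6 kcal/mol: a move by +4.6 kcal/mol. Among the 41 steps of its class computed alike the median move is +4.2 kcal/mol; between +3.2 kcal/mol and +5.0 kcal/mol lie eight of ten: this step lies inside that span. A next step of this class computed alike: its barrier at B3LYP-D3(BJ)/def2-SVP plus the class's median, give or take 1.0 kcal/mol, is what to expect at ωB97M-V/def2-TZVP: it held in eight of ten or more of these steps. This step's own two misses: 4.6 kcal/mol with nothing added, 0.4 kcal/mol with the median added (10.2 kcal/mol against 10.6 kcal/mol); the second is within the allowance. This step does not belong to the 41 steps counted.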